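`C[SiH:9](C)[O:6]/[C:3](C(F)(F)F)=[CH:5]\[C:8](c1ccccn1)=[O:4]`

The one change sits on C8: one member has a 2-pyridyl ring there, joined through the ring carbon next to nitrogen, and the other has a difluoromethyl group. The reactants are `C[SiH:9](C)[O:6]/[C:3](=[CH:5]\[C:8](=[O:4])c1ccccn1)C(F)(F)F` and `C[SiH:9](C)[O:6]/[C:3](=[CH:5]\[C:8](=[O:4])C(F)F)C(F)(F)F`. Everything else is shared, including the trifluoromethyl group on C3 and the dimethylsilyl group on O6.

The step, drawn for the 2-pyridyl case: `C[SiH:9](C)[O:6]/[C:3](C(F)(F)F)=[CH:5]\[C:8](c1ccccn1)=[O:4]>>C[SiH:9](C)[O:4]/[C:8](c1ccccn1)=[CH:5]\[C:3](C(F)(F)F)=[O:6]`. The silicon moves from one oxygen to the other along the chain O6, C3, C5, C8, O4. O4-Si9 forms and O6-Si9 breaks. Along the chain, C3-O6 rises to a double bond, C5-C3 drops to a single bond, C8-C5 rises to a double bond and O4-C8 drops to a single bond. The varied group therefore stands right on a reacting atom: C8 carries two of the bonds that change, and it is bonded to O4, where the silicon ends up.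

Open questions for these notes. What does swapping the group on C8 do to the barrier? What do the two bonds at silicon look like at each transition state? Where does each step end?

Barrier comes next. What follows is electronic energy at ωB97M-V/def2-TZVP on geometries from B3LYP-D3(BJ)/def2-SVP in the gas phase wherever nothing else is named, with each barrier counted from the reactant at its lowest located minimum. From the difluoromethyl member to the 2-pyridyl member the barrier in electronic energy above the reactant at its lowest located minimum at ωB97M-V/def2-TZVP//B3LYP-D3(BJ)/def2-SVP in the gas phase goes down by 2.0 kcal/mol, from 11.7 kcal/mol to 9.7 kcal/mol.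

Now the transition states. The charges are IAO charges and the bond orders are of Wiberg's kind, in the IAO basis, at B3LYP-D3(BJ)/def2-SVP. The group stands on C8, and O4 is bonded to C8. The bond to ask about next is O4-Si9. How far has it come in each member? Then O6-Si9, the bond that breaks at the other end of the chain: how far has that one come? And what charge do O6 and Si9 carry? The two members are about the same in the share of its change in bond order that O4-Si9 has made, the share of its change in bond order that O6-Si9 has made, the charge on O6 and the charge on Si9, all at the transition state.

Still open is the charge on O4, the oxygen bonded to the carbon that holds the varied group. The calculation places -0.45 e on O4 at the transition state of the 2-pyridyl member, beside -0.43 e on O4 at the transition state of the difluoromethyl member.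

Where along the path does the saddle point sit? The transition state is central in both members.

Now the end of the step. In each drawn product the silicon sits on O4, C8 holds its varied group and the double bond to C5, and C3 is a ketone carbon with O6 as its oxygen, next to the trifluoromethyl group. The reaction energy in electronic energy between the separate, relaxed molecules of the two sides at ωB97M-V/def2-TZVP//B3LYP-D3(BJ)/def2-SVP in the gas phase for the difluoromethyl member, 0.0 kcal/mol, is lower than that for the 2-pyridyl member, 1.8 kcal/mol.

Last, the barrier pair once more, from the method that gave the geometries: the barrier in electronic energy above the reactant at its lowest located minimum at B3LYP-D3(BJ)/def2-SVP in the gas phase for the difluoromethyl member, 11.0 kcal/mol, is higher than that for the 2-pyridyl member, 9.3 kcal/mol.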